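`COC(=O)C[C@:4]12O[C@H:8]([CH:7]=[CH:9]1)[C:1](C(F)(F)F)=[C:6]2C(F)(F)F>>COC(=O)C[c:4]1o[cH:8][cH:7][cH:9]1.FC(F)(F)[C:1]#[C:6]C(F)(F)F`

`FC(F)(F)[C:1]1=[C:6](C(F)(F)F)[C@:4]2(c3ccco3)O[C@H:8]1[CH:7]=[CH:9]2>>FC(F)(F)[C:1]#[C:6]C(F)(F)F.c1coc(-[c:4]2o[cH:8][cH:7][cH:9]2)c1`

The two reactions shown share their class: either one, taken from left to right as drawn, is a retro-Diels-Alder loss of an alkyne from a 7-oxanorbornadiene to a furan.

Only the group on C4 differs between the two structures: a (methoxycarbonyl)methyl group in the (methoxycarbonyl)methyl member, joined through its methylene carbon, and a furan ring in the 2-furyl member, joined through the ring carbon next to its oxygen. Left-hand side of each member, one molecule: a six-membered carbon ring C4, C6, C1, C8, C7, C9, with an oxygen bridging C4 and C8, double bonds C1-C6 and C9-C7, and a trifluoromethyl group on each of C1 and C6. Right-hand side, two molecules. One is the alkyne, C1 and C6 with their trifluoromethyl groups. The other is a furan ring made of C4, C9, C7, C8 and the bridging oxygen: it carries the ester side chain in the (methoxycarbonyl)methyl member, and in the 2-furyl member it is one of two furan rings joined by a single bond. Bonds, alike in both members: C4-C6 and C8-C1 break; C4-C9 and C7-C8 rise to double bonds, C1-C6 rises to a triple bond, and C9-C7 drops to a single bond. On both sides the changed group sits directly on C4, one of the atoms whose bonds change: a bridgehead carbon bonded to C6 on the left, a furan ring carbon next to the ring oxygen on the right.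

The four numbers rest on the structures optimised at B3LYP-D3(BJ)/def2-SVP, on which the harmonic frequencies are computed at the same level; both reaction energies are defined alike: the difference between the separate, relaxed molecules of the two sides, with the left-hand side subtracted; neither the level nor the medium changes: each number is a reaction energy at B3LYP-D3(BJ)/def2-SVP in the gas phase; reaction energies are ranked with their signs, the more negative being the lower, and not ranked at 1.0 kcal/mol or less apart; the conditions behind a free energy are an ideal gas at 1 atm for each molecule, and 298.15 K; both reactions split one molecule into two; the entropy gained with the new free motion enters only the free energy, with a minus sign.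

The (methoxycarbonyl)methyl member's reaction energy in electronic energy amounts to 25.8 kcal/mol, the 2-furyl member's to 19.0 kcal/mol; the difference comes to 6.8 kcal/mol, and the lower value belongs to the 2-furyl member.

In free energy, 7.9 kcal/mol is computed as the reaction energy of the (methoxycarbonyl)methyl member, 3.0 kcal/mol as that of the 2-furyl member, so that the 2-furyl member lies 4.9 kcal/mol lower.

The 2-furyl member's reaction energy less the (methoxycarbonyl)methyl member's equals the energy of an exchange on paper, in which the 2-furyl member's reaction runs forwards and the (methoxycarbonyl)methyl member's backwards.

From electronic energy to free energy, -17.9 kcal/mol is the shift of the (methoxycarbonyl)methyl member's reaction energy and -16.0 kcal/mol that of the 2-furyl member's; that takes the difference from -6.8 kcal/mol to -4.9 kcal/mol: a change of 1.9 kcal/mol.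

Within the class (202 counted pairs from 157 reactions), the median shift of a reaction energy is 15.3 kcal/mol in size, the median change of a difference 0.3 kcal/mol; eight in ten differences change by 1.3 kcal/mol or less; of 108 pairs with a lower member in electronic energy, that member is still the lower in free energy in 94, the other one in none, and the call is too close in 14; that count includes this pair.

On a further pair from this class, no correction is applied: the difference in electronic energy is taken over in free energy, and eight times out of ten that misses by 1.3 kcal/mol or less; in 94 of the 108 ranked pairs the lower member stays the same; single reaction energies are shifted at least twice as much, 15.3 kcal/mol against 0.3 kcal/mol in the median; the 1.3 kcal/mol reflects how the differences scatter, not how accurate the harmonic treatment is.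

Carried over unchanged, this pair's difference would be off by 1.9 kcal/mol, outside the 1.3 kcal/mol allowed; in electronic energy as in free energy, the lower reaction energy belongs to the 2-furyl member.

How often such an estimate holds was counted on some computed cases of the class; for further cases it may hold less often.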